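Which bonds change in `Brc1ccc([C:8]2(c3ccc(Br)cc3)[N:2]=[N:7][CH2:5][S:3]2)cc1>>Brc1ccc([C-:8](c2ccc(Br)cc2)[S+:3]=[CH2:5])cc1.[N:2]#[N:7]`, and how high is the barrier of that change?

The bonds to be broken are C5-N7 and N2-C8, both of them bonds of the same ring; the bonds to be made lie between atoms that are joined already, as C5-S3 rises to a double bond and N7-N2 rises to a triple bond. The step drawn here, read from left to right, is a loss of dinitrogen from a 2,5-dihydro-1,3,4-thiadiazole to a reactive thiocarbonyl ylide, which goes on to a thiirane in the Barton-Kellogg olefination.

The reactant `Brc1ccc([C:8]2(c3ccc(Br)cc3)[N:2]=[N:7][CH2:5][S:3]2)cc1` is a single five-membered ring, read from C8 through N2, N7, C5 and S3 and back to C8. C8 is a ring carbon with four substituents: N2, S3 and two bromophenyl groups, each with its bromine para to the bond to C8. C5 is a methylene carbon with two hydrogens. N2 and N7 are the two ring nitrogens, joined by a double bond. S3 is a ring sulfur with two single bonds, and the reactant carries formal charge on no atom.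

The small product `[N:2]#[N:7]` is dinitrogen, made up of N2 and N7. The other product `Brc1ccc([C-:8](c2ccc(Br)cc2)[S+:3]=[CH2:5])cc1` is an open chain, in which S3 now bears a formal positive charge, C5 is a terminal methylene carbon, and C8 bears a formal negative charge beside its two bromophenyl groups.

Both barriers are electronic energies in the gas phase, counted from the reactant at its lowest located minimum, on geometries from B3LYP-D3(BJ)/def2-SVP. The barrier of this step: 19.4 kcal/mol at B3LYP-D3(BJ)/def2-SVP; 24.8 kcal/mol at ωB97M-V/def2-TZVP; the move, +5.4 kcal/mol. Among the 36 steps of its class computed alike the median move is +4.7 kcal/mol; between +2.7 kcal/mol and +5.6 kcal/mol lie eight of ten: this step lies inside that span. On a next step computed alike the B3LYP-D3(BJ)/def2-SVP barrier and the class's median together estimate the barrier that ωB97M-V/def2-TZVP would give, allowance 2.0 kcal/mol: no fewer than eight of ten counted steps lay within the allowance. On this step itself the barrier at B3LYP-D3(BJ)/def2-SVP lies 5.4 kcal/mol from the one at ωB97M-V/def2-TZVP; the median added brings it to 24.1 kcal/mol, 0.7 kcal/mol away: within the allowance. The 36 steps counted include this step.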